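The problem as set: take `ON=C1C[NH:7][CH2:6]1>>ON=C1C[NH2+:7][CH-:6]1` at B3LYP-D3(BJ)/def2-SVP in the gas phase. What is the barrier in electronic energy, counted from the minimum at the reactant end of the path? And how long is each forming or breaking bond at the transition state?

I read the structures. A four-membered ring holds N7 and C6 side by side. H6 sits on C6 in the reactant and on N7 in the product. So C6-H6 breaks and N7-H6 forms, and nothing else is redrawn. The product carries a formal plus on N7 and a formal minus on C6. The three reacting atoms make a three-membered ring at the saddle point.

Now the expectation from the structures alone. The forecaster reasoned that a hydrogen bridging two adjacent atoms should be poorly bonded to both, and that separated charges with no surroundings to steady them should be costly. It expected the barrier to stand somewhat above that charged product. It also expected a late saddle point, with both bonds to H6 stretched beyond their equilibrium values.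

I turn to what this level of theory gives. On the barrier: the blind forecast of 62.0 kcal/mol for the barrier in electronic energy above the minimum at the reactant end of the path came out 6.9 kcal/mol too low. On the forming bond: the blind forecast of 1.28 Å for N7-H6 at the transition state came out 0.13 Å too long, which counts as a hit. On the breaking bond: the forecast of 1.38 Å for C6-H6 came out 0.01 Å too short, which counts as a hit. As for position, the transition state is late.

To sum up, the barrier is 68.9 kcal/mol in electronic energy, counted from the reactant, at B3LYP-D3(BJ)/def2-SVP in the gas phase. At the saddle point N7-H6 is 1.15 Å and C6-H6 is 1.39 Å.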